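Start with the drawing of the reactant, `[H]/N=C(/N)[N:9]([NH2:1])[CH:4](N)[NH2:2]`. N9 is the hub. It carries three groups: an amidine carbon with its own amino and imino nitrogens, the hydrazine nitrogen N1 with the hydrogen H1 on it, and the carbon C4. C4 in turn holds two amino groups, one of them N2, and a hydrogen. So the amino nitrogen N2 and the hydrogen H1 are separated only by the chain through C4, N9 and N1.

The products are `[H]/N=C(N)\[N+:9](=[N:1]/[H])[CH-:4]N` and ammonia, `[NH3:2]`. Reading one side against the other, H1 leaves N1 and ends up on N2: N1-H1 breaks and N2-H1 forms. The bond C4-N2 breaks, which sets the ammonia free. What remains is drawn with a positive charge on N9, a negative charge on C4 and a double bond between N9 and N1. At the saddle point the reacting atoms N2, H1, N1, N9 and C4 form a ring of five atoms, so the hydrogen is handed over within the molecule while the amino group departs.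

For somebody who wants to judge such an elimination, two questions are open. How high is the climb to this saddle point? And how much does the answer move when the same structures are evaluated at another level?

A word on conventions comes before any energy: the level is B3LYP-D3(BJ)/def2-SVP in the gas phase and the energies are given in electronic energy, unless something else is named; a barrier is counted from the minimum at the reactant end of the path. The structures of the saddle point and of the minima on either side come from that level, and every further level re-evaluates those same structures.

On the geometry's own terms the calculation finds a barrier of 47.0 kcal/mol in electronic energy above the minimum at the reactant end of the path at B3LYP-D3(BJ)/def2-SVP in the gas phase. Leaving the dispersion term out, the elimination has a barrier of 47.5 kcal/mol in electronic energy above the minimum at the reactant end of the path at B3LYP/def2-SVP//B3LYP-D3(BJ)/def2-SVP in the gas phase. The next level in line yields a barrier of 51.6 kcal/mol in electronic energy above the minimum at the reactant end of the path at M06-2X/def2-TZVP//B3LYP-D3(BJ)/def2-SVP in the gas phase. The last one comes out with a barrier of 51.1 kcal/mol in electronic energy above the minimum at the reactant end of the path at ωB97M-V/def2-TZVP//B3LYP-D3(BJ)/def2-SVP in the gas phase.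

What about the energy of the charged fragment and ammonia against the starting material? The geometry's own level has a reaction energy in electronic energy between the minima at the two ends of the path at B3LYP-D3(BJ)/def2-SVP in the gas phase that comes to 21.2 kcal/mol. For the same step there is also a reaction energy in electronic energy between the minima at the two ends of the path at B3LYP/def2-SVP//B3LYP-D3(BJ)/def2-SVP in the gas phase that comes to 20.7 kcal/mol. Then comes a reaction energy in electronic energy between the minima at the two ends of the path at M06-2X/def2-TZVP//B3LYP-D3(BJ)/def2-SVP in the gas phase that comes to 23.7 kcal/mol. Finally, the computed value is a reaction energy in electronic energy between the minima at the two ends of the path at ωB97M-V/def2-TZVP//B3LYP-D3(BJ)/def2-SVP in the gas phase that comes to 24.1 kcal/mol.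

Now the shifts of the barrier, in the same order. As for dispersion, at B3LYP-D3(BJ)/def2-SVP, in electronic energy, the D3(BJ) dispersion term moves the barrier, counted from the minimum at the reactant end of the path, by 0.5 kcal/mol, which counts as about the same. In electronic energy in the gas phase, the change from B3LYP-D3(BJ)/def2-SVP to M06-2X/def2-TZVP//B3LYP-D3(BJ)/def2-SVP raises the barrier, counted from the minimum at the reactant end of the path, by 4.6 kcal/mol. In electronic energy in the gas phase, the change from B3LYP-D3(BJ)/def2-SVP to ωB97M-V/def2-TZVP//B3LYP-D3(BJ)/def2-SVP raises the barrier, counted from the minimum at the reactant end of the path, by 4.2 kcal/mol.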